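Reading the groups off the drawing first: in `C[C:2]#[N+:9][S-:4].N#CC/[N:3]=[CH:8]/c1ccccc1>>C[C:2]1=[N:9][S:4][C@H:8](c2ccccc2)[N:3]1CC#N` a methyl group sits on C2 of the left-hand molecule, and in the second molecule N3 carries a cyanomethyl group while C8 carries a hydrogen and a phenyl group. As drawn, from left to right, this step is a 1,3-dipolar cycloaddition of a nitrile sulfide to an imine.

The first molecule is an open chain of C2, N9 and S4 behind its methyl group. N9 bears a formal positive charge and S4 a formal negative one, and C2-N9 is drawn as a triple bond. In the second molecule N3-C8 is a double bond, drawn E, and the cyanomethyl group ends in a cyano group. The product is one molecule with a five-membered ring, and it carries no formal charges. Its ring runs C2, N9, S4, C8, N3 and back to C2. New on the product side are C2-N3 and S4-C8: the carbon end of the chain bonds to the imine nitrogen, the sulfur end to the imine carbon. No bond breaks outright as drawn. N3-C8 drops to a single bond, and C2-N9 is a double bond in the product. C2 there has three partners: the methyl carbon, N9 and N3. N3 has three single bonds, to C2, to C8 and to the methylene carbon of the cyanomethyl group. C8 is a stereocentre bearing S4, N3, hydrogen and phenyl, drawn as one configuration.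

A reaction energy is the difference between the separate, relaxed molecules of the two sides; both levels are run on one set of geometries, from B3LYP-D3(BJ)/def2-SVP; all energies are electronic energies in the gas phase. From B3LYP-D3(BJ)/def2-SVP to ωB97M-V/def2-TZVP this step's reaction energy goes from -38.8 kcal/mol to -44.2 kcal/mol, a shift of -5.4 kcal/mol. Among the 69 steps counted for this class, the shift has its median at -5.4 kcal/mol; -6.8 kcal/mol to -4.4 kcal/mol holds eight of ten; among those counted, this step lies inside that span. On a further step of the class, take 5.4 kcal/mol off the value at B3LYP-D3(BJ)/def2-SVP, and the result estimates that step's reaction energy at ωB97M-V/def2-TZVP; 1.4 kcal/mol is the margin (how far that span reaches from its median); what the margin covers is the shift's spread among the counted steps, not the error of either level. On this step -38.8 kcal/mol less 5.4 kcal/mol gives -44.2 kcal/mol, which is the value computed at ωB97M-V/def2-TZVP to the tenth.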